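How far along its path does the saddle point of the step `C[O:6][C:7][CH2:3]c1cccc(C(F)(F)F)c1>>C[O:6]/[CH:7]=[CH:3]\c1cccc(C(F)(F)F)c1` lie, and where does that stand among the steps of its class?

H3-C7 has to be made and H3-C3 has to be broken, and both of these bonds involve the one hydrogen H3. As drawn, from left to right, this step is a 1,2-shift of hydrogen in a singlet carbene.

The reactant, `C[O:6][C:7][CH2:3]c1cccc(C(F)(F)F)c1`, holds the divalent carbon C7. As drawn, C7 carries no hydrogen and has two neighbours, the oxygen O6 and the carbon C3. O6 bears a methyl group, so C7 carries a methoxy group. C3 is a methylene carbon with four neighbours: H3, a second hydrogen, a benzene ring and C7. That ring bears a trifluoromethyl group in the meta position relative to C3. The reacting atoms therefore carry one group each beyond the hydrogens: the methoxy group sits on C7 and the substituted ring sits on C3.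

The product, `C[O:6]/[CH:7]=[CH:3]\c1cccc(C(F)(F)F)c1`, is an enol ether with the same atoms as the reactant, so the step takes one molecule to one isomeric molecule. The former H3 now sits on C7, which has three neighbours: the former H3, O6 and C3. C3 also has three neighbours: its second hydrogen, the ring and C7. H3-C3 is lost and H3-C7 is the new bond, both in the same step. C3-C7 rises to a double bond. O6-C7 is drawn as a single bond on both sides of the arrow. As drawn, the methoxy group and the ring stand on the same side of the double bond, and a hydrogen stands on each of its two carbons. The methyl group on O6, the six carbons of the ring and the trifluoromethyl group are drawn alike in reactant and product, and no bond among them is made or broken.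

A bond's progress is the share made of its change in Wiberg bond order from end to end of the path; the energies, electronic, in the gas phase, at B3LYP-D3(BJ)/def2-SVP, count from the minimum at the reactant end of the path.

22.6 kcal/mol up to the saddle point, -51.7 kcal/mol from end to end of the path.

The saddle point in numbers: H3-C7 1.32 Å (bond order 0.44) and H3-C3 1.32 Å (bond order 0.46).

At the saddle point the two forming and breaking bonds have come 49% of their way on the mean; its class, 74 steps computed alike, has a median of 48%, with eight of ten from 38% to 52%: this step lies inside that span.

Of these steps the half with a reaction energy of -53.6 kcal/mol or under has its saddle points at a median of 44%, the other half at 51%: in this class the bonds have come less far at the saddle points of the more downhill steps; this step is of the less downhill half.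

Its class beside two others computed alike, in the order of their median reaction energies; each gives that median and the median of how far the bonds have come at the saddle points: this step's class, 74 steps: -53.6 kcal/mol, 48%; a 1,3-dipolar cycloaddition of a diazo compound to an alkene, 674 steps: -23.3 kcal/mol, 34%; a cheletropic loss of carbon monoxide from a cyclic ketone to a diene, 382 steps: +28.9 kcal/mol, 58%.

Eight of ten or more of the steps of this step's class keep within 10 points of its median; allow for as much on a next step of the class; less far the more downhill that next step is. At the more reliable ωB97M-V/def2-TZVP the median reaction energy for the 1,3-dipolar cycloaddition of a diazo compound to an alkene would be about -31 kcal/mol in place of -23.3 kcal/mol.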